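`C[C:8](=[O:7])[N:6](Cc1ccccc1)[SiH3:3]`

Nitrogen N6 carries three groups in the reactant: a benzyl group through its methylene carbon, a silyl group whose silicon Si3 bears three hydrogens, and the acetyl carbon C8. C8 in turn holds a methyl group and a double bond to the oxygen O7, so the molecule is a tertiary amide with silicon on its nitrogen. The reaction as drawn is `C[C:8](=[O:7])[N:6](Cc1ccccc1)[SiH3:3]>>C/[C:8]([O:7][SiH3:3])=[N:6]\Cc1ccccc1`. As drawn, from left to right, this step is a 1,3-shift of a silyl group from nitrogen to oxygen.

Reactant and product hold the same atoms, in one molecule on each side, and both are drawn neutral, with no formal charge on any atom. The atoms N6, C8 and O7 make a connected chain with C8 in the middle, and Si3 stands at the N6 end of that chain. One bond forms and one breaks: the new Si3-O7 bond forms, and Si3-N6 breaks. Between these two, N6-C8 rises to a double bond and C8-O7 drops to a single bond. The three hydrogens on silicon, the methyl group on C8 and the benzyl group on N6 take part in none of these changes, and each stays on the atom where it stood. What is new in the product, a silyl imidate, is the silicon-oxygen link at O7 and the carbon-nitrogen double bond: C8 now bears a double bond to N6 and a single bond to O7.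

Gas phase, electronic energies, barriers from the reactant at its lowest located minimum; the geometries come from B3LYP-D3(BJ)/def2-SVP. At B3LYP/def2-SVP this step's barrier is 12.9 kcal/mol, at B3LYP-D3(BJ)/def2-SVP 14.1 kcal/mol: a move by +1.2 kcal/mol. For that change the class's median is +1.0 kcal/mol over 137 steps computed alike; eight of ten lie between +0.6 kcal/mol and +1.5 kcal/mol; this step lies inside that span. The barrier at B3LYP/def2-SVP with the class's median added came within 0.5 kcal/mol of the barrier at B3LYP-D3(BJ)/def2-SVP in eight of ten or more of these steps: allow for as much on a next step of the class. For this step too the sum came within the allowance: 13.9 kcal/mol, 0.2 kcal/mol from its barrier at B3LYP-D3(BJ)/def2-SVP; without the median added the miss is 1.2 kcal/mol; this step is one of the 137 steps counted.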